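`C=C/[CH:3]=[N+:8](/C)[O-:7].FC(F)(F)C[C:6]#[CH:2]>>C=C[C@@H:3]1[N:8](C)[O:7][CH:2]=[C:6]1CC(F)(F)F`

`C/[N+:8]([O-:7])=[CH:3]/C1CC1.FC(F)(F)C[C:6]#[CH:2]>>C[N:8]1[O:7][CH:2]=[C:6](CC(F)(F)F)[C@H:3]1C1CC1`

Read from left to right, both reactions drawn here are of one class: each is a 1,3-dipolar cycloaddition of a nitrone to an alkyne.

Common to the vinyl member and the cyclopropyl member are the alkyne and the core of the nitrone. The alkyne is terminal: C2 bears a hydrogen, and C6 bears a methylene group that carries a trifluoromethyl group. The nitrone presents the three-atom unit C3, N8 and O7, with a methyl group and a formal positive charge on N8 and a formal negative charge on O7. In both reactions two bonds form, C3-C6 and O7-C2, and no bond is drawn as breaking. C3-N8 drops to a single bond, and C6-C2, drawn triple in the alkyne, is drawn double in the product. The one group that is changed sits directly on C3, an atom of the new bond C3-C6: it is a vinyl group in the vinyl member and a cyclopropyl group in the cyclopropyl member. The vinyl double bond and the three-membered ring both stand intact in the products. Each product is a neutral five-membered ring made up of C3, N8, O7, C2 and C6, and in each, C3 is a stereocentre.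

A barrier means, for both members, the height above the separated molecules; gaps of 1.0 kcal/mol or less are left uncalled; the energies at both levels rest on the geometries optimised at B3LYP-D3(BJ)/def2-SVP; every barrier below is an electronic energy in the gas phase.

The vinyl member comes to a barrier of 16.8 kcal/mol at B3LYP/def2-SVP, the cyclopropyl member to one of 15.4 kcal/mol; between the two lies a gap of 1.4 kcal/mol, the cyclopropyl member being the lower.

At B3LYP-D3(BJ)/def2-SVP, the vinyl member has a barrier of 8.2 kcal/mol and the cyclopropyl member one of 6.4 kcal/mol: the two lie 1.8 kcal/mol apart, and the cyclopropyl member has the lower barrier.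

Set against B3LYP/def2-SVP, B3LYP-D3(BJ)/def2-SVP moves the vinyl member's barrier by -8.6 kcal/mol and the cyclopropyl member's by -9.0 kcal/mol; the cyclopropyl member's barrier less the vinyl member's makes a gap of -1.4 kcal/mol before the change and of -1.8 kcal/mol after, a move of 0.4 kcal/mol.

Over 266 counted pairs, made of 274 reactions of this class, a gap moves by 0.6 kcal/mol in the median where a barrier moves by 7.4 kcal/mol (sizes alone), and by 1.1 kcal/mol or less in eight pairs of ten; 181 of the pairs have a gap that is called at B3LYP/def2-SVP: at B3LYP-D3(BJ)/def2-SVP the order is kept in 157 of these, turned round in 2 and too close to call in 22; this pair is one of those counted.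

Should a further pair of this class come up, carry the gap over from B3LYP/def2-SVP to B3LYP-D3(BJ)/def2-SVP unchanged and allow 1.1 kcal/mol, which covers eight cases of ten; a single barrier is another matter: its median move, 7.4 kcal/mol, is at least twice the gap's, 0.6 kcal/mol; these numbers leave aside how near either level comes to the truth.

The gap of this pair moves by 0.4 kcal/mol, which lies within the 1.1 kcal/mol that covers eight cases of ten; the cyclopropyl member has the lower barrier at B3LYP/def2-SVP and at B3LYP-D3(BJ)/def2-SVP alike: the order holds.

How often such an estimate holds was counted on some computed cases of the class; for further cases it may hold less often.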